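`C=C/[CH:4]=[N+:7](/C)[O-:2].FC(F)C[C:9]#[CH:8]>>C=C[C@H:4]1[N:7](C)[O:2][CH:8]=[C:9]1CC(F)F`

`C=C/[CH:4]=[N+:7](/C)[O-:2].FC[C:9]#[CH:8]>>C=C[C@@H:4]1[N:7](C)[O:2][CH:8]=[C:9]1CF`

The two reactions drawn here belong to one class: read from left to right, each is a 1,3-dipolar cycloaddition of a nitrone to an alkyne.

The single change between the two structures lies on the alkyne: the methylene attached to C9 carries a difluoromethyl group in the difluoromethyl member and a fluorine atom in the fluoro member. Everything else is shared. The nitrone has a vinyl group on C4 and a methyl group on N7, and its C4, N7 and O2 form the three-atom unit that reacts, with a formal positive charge on N7 and a formal negative charge on O2. The alkyne is terminal: C8 bears a hydrogen atom, and C9 bears the side chain. In both reactions two bonds form, C4-C9 and O2-C8, and none breaks. C4-N7 drops to a single bond and C9-C8 drops to a double bond. The changed group stands not on a reacting atom but on a neighbour of one: the methylene lies between it and C9. Each product is a neutral five-membered ring of C4, N7, O2, C8 and C9, with N7 bonded to O2 and the double bond between C8 and C9. The vinyl group stays on C4, the methyl group on N7, and the side chain on C9.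

Two barriers that lie 1.0 kcal/mol or less apart count as too close to call; every barrier below is computed at B3LYP-D3(BJ)/def2-SVP in the gas phase; the two barriers have one kind of zero: the separated molecules; each structure is optimised at B3LYP-D3(BJ)/def2-SVP, and the harmonic frequencies are computed on it at the same level; to get the zero-point-corrected energy, the harmonic vibrations' zero-point energy is added to the electronic energy.

In electronic energy the barrier is 8.8 kcal/mol for the difluoromethyl member and 6.9 kcal/mol for the fluoro member: the fluoro member has the lower one, by 1.9 kcal/mol.

In the zero-point-corrected energy, the difluoromethyl member has a barrier of 10.1 kcal/mol and the fluoro member one of 8.0 kcal/mol; the fluoro member's is the lower by 2.1 kcal/mol.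

The change from electronic energy to the zero-point-corrected energy moves the difluoromethyl member's barrier by +1.3 kcal/mol and the fluoro member's by +1.1 kcal/mol; the gap, the fluoro member's barrier less the difluoromethyl member's, goes from -1.9 kcal/mol to -2.1 kcal/mol: a move of 0.2 kcal/mol.

Taking the counted pairs of the class together, 266 pairs of 274 reactions, 1.2 kcal/mol is the median size of a barrier's move and 0.1 kcal/mol that of a gap's; eight of ten gaps move by 0.3 kcal/mol or less; the order that is called in electronic energy, in 183 pairs, stands in the zero-point-corrected energy in 178, is turned round in none and is too close to call in 5; this pair is among those counted.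

Where a further pair of the class comes in, what the gap is in electronic energy serves as the estimate in the zero-point-corrected energy, and 0.3 kcal/mol is what eight of ten keep within; a barrier by itself moves by 1.2 kcal/mol in the median, at least twice as far as a gap (0.1 kcal/mol); how true the harmonic treatment is lies outside these numbers.

Here the gap moves by 0.2 kcal/mol and so lies within the 0.3 kcal/mol that eight of ten keep; the pair's order holds: the fluoro member has the lower barrier in electronic energy and in the zero-point-corrected energy.

How often such an estimate holds was counted on some computed cases of the class; for further cases it may hold less often.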